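Start with what sits on the reacting atoms in `C1CC1[N+:6](=[CH2:5])[O-:1].CC(C)[C:9]#[C:4]C>>CC(C)[C:9]1=[C:4](C)[O:1][N:6](C2CC2)[CH2:5]1`. C5 carries only hydrogens. N6, its neighbour, bears the formal positive charge and the cyclopropyl group, and O1 on N6 bears the formal negative charge. In the other molecule, the triple bond between C9 and C4 has an isopropyl group on C9 and a methyl group on C4. What has to happen? C5-C9 forms and O1-C4 forms. The ring drawn in the product holds five atoms.

The step drawn here, read from left to right, is a 1,3-dipolar cycloaddition of a nitrone to an alkyne.

How high should the climb be, judging from these structures alone? The forecaster reasoned that neither partner has a strong electron-withdrawing group to narrow the frontier orbital gap. It reasoned that the barrier should reflect only the distortion of the two pieces and the partial bending at the alkyne carbons. And the energy of the whole step? The forecaster argued that pi bonds should be traded for the new sigma bonds and a remaining carbon-carbon double bond. The forecaster expected a release of energy from that trade.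

Now you can turn to the calculation. What follows is electronic energy at ωB97M-V/def2-TZVP on geometries from B3LYP-D3(BJ)/def2-SVP in the gas phase, with each barrier counted from the separated molecules, wherever nothing else is named. For the saddle point, the calculation finds a barrier of 14.9 kcal/mol in electronic energy above the separated molecules at ωB97M-V/def2-TZVP//B3LYP-D3(BJ)/def2-SVP in the gas phase. Concerning the climb, the blind forecast of 18.0 kcal/mol for the barrier in electronic energy above the separated molecules at ωB97M-V/def2-TZVP//B3LYP-D3(BJ)/def2-SVP in the gas phase proved 3.1 kcal/mol too high.

What happens once you leave bare electronic energy? Add the next term and you read a barrier of 16.0 kcal/mol in electronic energy with zero-point energy above the separated molecules at ωB97M-V/def2-TZVP//B3LYP-D3(BJ)/def2-SVP in the gas phase. Next comes a barrier of 15.5 kcal/mol in enthalpy above the separated molecules at ωB97M-V/def2-TZVP//B3LYP-D3(BJ)/def2-SVP in the gas phase. And free energy? Here you get a barrier of 29.4 kcal/mol in free energy (harmonic, 1 atm) above the separated molecules at ωB97M-V/def2-TZVP//B3LYP-D3(BJ)/def2-SVP in the gas phase. Treat the low modes with care and you arrive at a barrier of 29.8 kcal/mol in free energy (low modes after Grimme, 1 atm) above the separated molecules at ωB97M-V/def2-TZVP//B3LYP-D3(BJ)/def2-SVP in the gas phase.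

The standard state of a free energy for a dissolved species is the fixed reference concentration at which every species is counted. Switch to that reference and you have a barrier of 27.5 kcal/mol in free energy (harmonic, 1 M) above the separated molecules at ωB97M-V/def2-TZVP//B3LYP-D3(BJ)/def2-SVP in the gas phase. The other treatment of the low modes leaves you with a barrier of 27.9 kcal/mol in free energy (low modes after Grimme, 1 M) above the separated molecules at ωB97M-V/def2-TZVP//B3LYP-D3(BJ)/def2-SVP in the gas phase.

Now keep the geometries and vary the level. What does each level give you? One set of structures, the saddle point and the minima on both sides as optimised at B3LYP-D3(BJ)/def2-SVP, gives a barrier in electronic energy above the separated molecules in the gas phase of 10.1 kcal/mol at B3LYP-D3(BJ)/def2-SVP, 9.0 kcal/mol at PBE0-D3(BJ)/def2-SVP, 15.2 kcal/mol at ωB97X-D/6-311+G(d,p) and 14.9 kcal/mol at ωB97M-V/def2-TZVP. How far does the barrier move from the level of the geometries? Going from B3LYP-D3(BJ)/def2-SVP to PBE0-D3(BJ)/def2-SVP//B3LYP-D3(BJ)/def2-SVP, in electronic energy in the gas phase, lowers the barrier, counted from the separated molecules, by 1.1 kcal/mol. And the next comparison? Going from B3LYP-D3(BJ)/def2-SVP to ωB97X-D/6-311+G(d,p)//B3LYP-D3(BJ)/def2-SVP, in electronic energy in the gas phase, raises the barrier, counted from the separated molecules, by 5.1 kcal/mol.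

Where does the step lead? The blind forecast of -45.0 kcal/mol for the reaction energy in electronic energy between the separate, relaxed molecules of the two sides at ωB97M-V/def2-TZVP//B3LYP-D3(BJ)/def2-SVP in the gas phase proved 5.4 kcal/mol too high. The calculation reaches a reaction energy that comes to -50.4 kcal/mol in electronic energy between the separate, relaxed molecules of the two sides at ωB97M-V/def2-TZVP//B3LYP-D3(BJ)/def2-SVP in the gas phase. The path records a reaction energy that comes to -40.2 kcal/mol in electronic energy between the minima at the two ends of the path at ωB97M-V/def2-TZVP//B3LYP-D3(BJ)/def2-SVP in the gas phase. You also find a reaction energy that comes to -36.9 kcal/mol in electronic energy between the minima at the two ends of the path at B3LYP-D3(BJ)/def2-SVP in the gas phase.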